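On seeing `[CH:3]#[N+:7][NH-:2].Fc1c(F)c(F)c([C:4]#[CH:9])c(F)c1F>>Fc1c(F)c(F)c(-[c:4]2[nH:2][n:7][cH:3][cH:9]2)c(F)c1F` the forecaster thought first of the frontier orbitals. The step drawn here, read from left to right, is a 1,3-dipolar cycloaddition of a nitrile imine to an alkyne. Partner A is `[CH:3]#[N+:7][NH-:2]`, which bears N2, C3 and N7, and partner B is `[CH:9]#[C:4]c1c(F)c(F)c(F)c(F)c1F`, which bears C4 and C9.

The drawn structures fix the connections. In partner A, C3 carries a hydrogen and a triple bond to N7, and N7 is bonded to N2. N7 bears the formal positive charge, while N2 bears the formal negative charge and a hydrogen. Partner B ends in a carbon-carbon triple bond: its inner carbon C4 holds the pentafluorophenyl group, and its outer carbon C9 holds a hydrogen. In the product the atoms N2, N7, C3, C9 and C4 form a five-membered ring, with the pentafluorophenyl group still on C4. Two bonds must form to close that ring, C3-C9 and N2-C4.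

The forecaster pictured partner A reacting mainly through its own highest occupied orbital. It expected the pentafluorophenyl group to pull the empty orbital of partner B down, and it reasoned that both effects would shrink the frontier gap. A narrower gap should lower the barrier. The forecaster reasoned that a barrier counted from the complex would still include some entropy lost in tightening to the cyclic arrangement.

The same orbital picture led to the lengths. C3 should carry the larger coefficient in the nucleophilic orbital. C9 should be the more electrophilic end, since the aryl group could stabilise negative charge building on C4. The forecaster concluded that C3-C9 would be considerably more advanced than N2-C4 at the transition state. It thought the ring on C4 would lengthen N2-C4 further. The forecaster argued that forming two bonds from two pi systems would make the step strongly exergonic, so it judged that the transition state should lie early with long forming bonds.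

Now the geometry. The optimised saddle point has C3-C9 measuring 2.28 Å at the transition state; the forecast of 2.20 Å for C3-C9 turned out 0.08 Å too short, which counts as a hit. The other forming bond appears in the same structure as N2-C4 measuring 2.52 Å; the forecast of 2.60 Å for N2-C4 turned out 0.08 Å too long, which counts as a hit. The product end of the path, for comparison, has C3-C9 measuring 1.41 Å at the product end of the path and N2-C4 measuring 1.37 Å.

The lengths can be set beside bond orders, and by bond order is meant the Wiberg bond order in the IAO basis, by charge the IAO charge, at B3LYP-D3(BJ)/def2-SVP. At the saddle point the calculation assigns C3-C9 with a bond order of 0.26 at the transition state and N2-C4 with a bond order of 0.17. The bonds within the two partners stand at N7-N2 with a bond order of 1.52, C3-N7 with a bond order of 2.14 and C9-C4 with a bond order of 2.57. Expressed as progress, C3-C9 has made 18% of its change in bond order, and N2-C4 has made 13% of its change in bond order. The two forming bonds have made 16% of their change in bond order on average, with a synchronicity of 0.84 at the transition state. The blind forecast that the transition state would be early holds: the saddle point is early. Along the path the bonds change in one stage. On charge, partner A has given up 0.08 e of charge at the transition state, and partner B has taken up 0.08 e of charge at the transition state.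

The energies come at the end of this account. Unless something else is named, an energy here is a free energy (harmonic, 1 M) at ωB97M-V/def2-TZVP on geometries from B3LYP-D3(BJ)/def2-SVP in the gas phase and a barrier is counted from the complex of the two partners. Turning to the separate molecules and their frontier orbitals, the gap from the HOMO of partner B to the LUMO of partner A at B3LYP-D3(BJ)/def2-SVP, 6.5 eV, is larger than the gap from the HOMO of partner A to the LUMO of partner B at B3LYP-D3(BJ)/def2-SVP, 4.7 eV. The next item is the cost of reshaping each molecule, and the electronic distortion energy of partner A at B3LYP-D3(BJ)/def2-SVP in the gas phase, 8.8 kcal/mol, is larger than that of partner B, 6.3 kcal/mol. Against that cost stands an electronic interaction energy of -11.4 kcal/mol between the two distorted partners at the transition state at B3LYP-D3(BJ)/def2-SVP in the gas phase. The 8.8 kcal/mol of electronic energy to distort partner A, the 6.3 kcal/mol of electronic energy to distort partner B and the electronic interaction energy of -11.4 kcal/mol between them add up to the barrier of 3.7 kcal/mol in electronic energy above the separated molecules at B3LYP-D3(BJ)/def2-SVP in the gas phase.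

Over the whole step the calculation has a reaction energy that comes to -99.5 kcal/mol in free energy (harmonic, 1 M) between the minima at the two ends of the path at ωB97M-V/def2-TZVP//B3LYP-D3(BJ)/def2-SVP in the gas phase. The climb to the saddle point is a barrier that comes to 13.5 kcal/mol in free energy (harmonic, 1 M) above the complex of the two partners at ωB97M-V/def2-TZVP//B3LYP-D3(BJ)/def2-SVP in the gas phase. The blind forecast of 14.0 kcal/mol for the barrier in free energy (harmonic, 1 M) above the complex of the two partners at ωB97M-V/def2-TZVP//B3LYP-D3(BJ)/def2-SVP in the gas phase turned out 0.5 kcal/mol too high, which counts as a hit.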